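Which bonds change between the labelled atoms in `CC(C)C[CH2:2][C:9](=O)[CH:3]=[N+:1]=[N-:7]>>CC(C)C[CH2:2][CH:3]=[C:9]=O.[N:1]#[N:7]`, and how high is the barrier of this step?

C3 is the diazo carbon: it carries one hydrogen, the nitrogens N1 and N7, and the carbonyl carbon C9. C9 bears the carbonyl oxygen and, on its other side, the methylene carbon C2. C2 is the head of an isopentyl chain, whose branch point lies two carbons beyond it. As drawn, N1 has a positive formal charge and N7 a negative one. The reactant is a diazo ketone, neutral overall, and the step runs from one molecule on the left to two on the right.

As drawn, from left to right, this step is a Wolff rearrangement.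

Two bonds break and one forms. C2-C9 breaks, and the isopentyl chain is lost from the carbonyl carbon. C2-C3 forms, and the same chain is bonded to the former diazo carbon. C2 keeps its two hydrogens and its link to the rest of the chain, and no bond of the chain beyond C2 changes. C3-N1 breaks, and N1 and N7 leave as one neutral molecule, dinitrogen `[N:1]#[N:7]`. N1-N7, drawn as a double bond in the reactant, is a triple bond in that molecule, and both formal charges are gone. C9-C3 rises to a double bond. The oxygen stays on C9 and the hydrogen stays on C3.

The product `CC(C)C[CH2:2][CH:3]=[C:9]=O` is a ketene: C3 bears the chain and its hydrogen, and C9 bears the oxygen and C3 alone, with a double bond on each side.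

B3LYP-D3(BJ)/def2-SVP for energies, geometries and harmonic frequencies alike, an ideal gas at 298.15 K and 1 atm; in this class one molecule passes through the saddle point, and barriers count from the reactant at its lowest located minimum. A Gibbs free energy of activation adds to the electronic barrier the changes in zero-point energy, thermal enthalpy and, times minus the temperature, entropy. 43.1 kcal/mol in electronic energy, 39.8 kcal/mol in free energy: a correction of -3.3 kcal/mol. The entropy term alone comes to -0.5 kcal/mol: a single molecule keeps its translation and nearly all its rotation on the way to the saddle point. In the 104 reactions counted for this class the median correction is -4.9 kcal/mol, four in five from -5.6 kcal/mol to -3.6 kcal/mol; here it lies over that range. For a further reaction of the class: its electronic barrier less 4.9 kcal/mol, margin 1.3 kcal/mol: enough in at least four of five counted reactions. Here: 43.1 kcal/mol less 4.9 kcal/mol leaves 38.2 kcal/mol, against 39.8 kcal/mol computed: 1.6 kcal/mol apart, outside the margin. B3LYP-D3(BJ)/def2-SVP puts this step's electronic barrier too high: on the same geometries ωB97M-V/def2-TZVP gives 34.2 kcal/mol.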